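Start at the reactant end, where only the drawing can be trusted and every bond still stands as drawn: `CC[N:4]=[N+:5]=[N-:2].CCO[C:7](C)=[CH2:6]>>CCO[C@@:7]1(C)[N:4](CC)[N:5]=[N:2][CH2:6]1`. Take the partners one at a time. The azide `CC[N:4]=[N+:5]=[N-:2]` is a chain of three nitrogens: N4 carries the ethyl group, N5 stands in the middle with the formal positive charge, and N2 at the outer end has the formal negative charge. The alkene `CCO[C:7](C)=[CH2:6]` has its double bond between C7 and C6; C7 carries the ethoxy group and a methyl group, and C6 is a methylene end.

Now the other side. The product `CCO[C@@:7]1(C)[N:4](CC)[N:5]=[N:2][CH2:6]1` holds a ring of five atoms. Check it atom by atom: N4 is bonded to C7, C7 to C6, C6 to N2, N2 to N5, and N5 back to N4. The ethyl group stays on N4, and the ethoxy and methyl groups stay on C7. Two bonds form, N4-C7 and N2-C6. N4-N5 drops to a single bond, and C7-C6 drops to a single bond. N5-N2 is drawn double on both sides. The arrow between the two sides names the ends of the route and leaves the way between them to be checked.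

As drawn, from left to right, this step is a 1,3-dipolar cycloaddition of an azide to an alkene.

Any figure needs its terms fixed before it is accepted. Unless something else is named, barriers are counted from the complex of the two partners and given in electronic energy, in the gas phase, at B3LYP-D3(BJ)/def2-SVP. As for the bonds, the charges are IAO charges and the bond orders are of Wiberg's kind, in the IAO basis.

Take N4 and C7, and N2 and C6: how wide are those gaps at the start of the stretch? The point at 3% of the stretch of the path in which the bonds change has an electronic energy at B3LYP-D3(BJ)/def2-SVP in the gas phase of 13.2 kcal/mol above the complex of the two partners, with 2.54 Å for N4-C7 (bond order 0.05), 2.56 Å for N2-C6 (0.06).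

Where, then, does the transition state lie on the way? The transition state is reached at 39% of the stretch of the path in which the bonds change. And judged by the bonds themselves, is it early or late? Judged by how far the bond changes have come at the transition state, 34% on average (under 40% early, over 60% late), the transition state is early; the per cent of the stretch says where it lies on the way, which is another measure. Which of the two new bonds has come further by then? At the transition state, N2-C6 is further along than N4-C7. How high does that transition state stand, put to two methods? The calculation finds a barrier of 21.3 kcal/mol in electronic energy above the complex of the two partners at B3LYP-D3(BJ)/def2-SVP in the gas phase. Beside it stands a barrier of 26.0 kcal/mol in electronic energy above the complex of the two partners at ωB97M-V/def2-TZVP//B3LYP-D3(BJ)/def2-SVP in the gas phase.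

Do N4-C7 and N2-C6 change together or one after the other? Along the path N2-C6 changes before N4-C7. At which points of the stretch is each of them half changed? N2-C6 is half changed at 43% of the stretch of the path in which the bonds change, and N4-C7 is half changed at 63% of that stretch. The path has a single stage.

What do N4-C7 and N2-C6 look like once the transition state lies behind them? The point at 75% of the stretch of the path in which the bonds change has an electronic energy at B3LYP-D3(BJ)/def2-SVP in the gas phase of 5.3 kcal/mol above the complex of the two partners, with 1.93 Å for N4-C7 (bond order 0.59), 1.57 Å for N2-C6 (0.92). The point at 75% of that stretch is not the path's end: its energy stands 26.4 kcal/mol above the minimum at the product end of the path. The step carries a -21.1 kcal/mol reaction energy in electronic energy between the minima at the two ends of the path at B3LYP-D3(BJ)/def2-SVP in the gas phase.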